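I start with the drawings. The hydroxy member is `O[c:2]1[n:1][cH:9][o:8][cH:7]1`. The amino member is `N[c:2]1[n:1][cH:9][o:8][cH:7]1`. Both are five-membered rings, and the ring atoms are C2, N1, C9, O8 and C7. The group that varies sits on C2. C2 is bonded to N1 and to C7. Neither of these two neighbours is an end of O8-C9, the one bond that breaks. I write the hydroxy case out in full: `O[c:2]1[n:1][cH:9][o:8][cH:7]1>>O[C:2]([N+:1]#[CH:9])=[CH:7][O-:8]`. The product is an open chain with a formal positive charge on N1 and a formal negative charge on O8.

What would one expect from the structures alone? The forecaster pictured a transition state with charge building up at both ends of the opening chain. It reasoned that a group on C2 could feed electron density toward N1 as that atom turns cationic. The forecaster held that nitrogen should give up its lone pair more readily than oxygen. It expected the effect on the closed ring to be alike in the two compounds. The amino member was therefore expected to open with the lower barrier, by a definite margin.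

Now I need energies, and I fix the convention once: barriers are counted from the minimum at the reactant end of the path; unless something else is named they are given in electronic energy, in the gas phase, at ωB97M-V/def2-TZVP//B3LYP-D3(BJ)/def2-SVP. The calculation gives the effect of the change directly: the barrier in electronic energy above the minimum at the reactant end of the path at ωB97M-V/def2-TZVP//B3LYP-D3(BJ)/def2-SVP in the gas phase of the hydroxy member lies 2.8 kcal/mol above that of the amino member. On the direction, the blind forecast that the amino member would have the lower barrier holds: the barrier in electronic energy above the minimum at the reactant end of the path at ωB97M-V/def2-TZVP//B3LYP-D3(BJ)/def2-SVP in the gas phase for the hydroxy member, 60.7 kcal/mol, is higher than that for the amino member, 57.9 kcal/mol. On the size, the blind forecast of 2.5 kcal/mol for the gap by which the amino member would lie below the other, both barriers taken in electronic energy above the minimum at the reactant end of the path at ωB97M-V/def2-TZVP//B3LYP-D3(BJ)/def2-SVP in the gas phase, came out 0.3 kcal/mol too small, which counts as a hit.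

Next I look at each transition state. One note on terms: by bond order is meant the Wiberg bond order in the IAO basis, at B3LYP-D3(BJ)/def2-SVP. O8-C9 is the bond to ask about. How long is it at the saddle point? The calculation finds that O8-C9 at the transition state of the hydroxy member, 2.45 Å, is shorter than that bond at the transition state of the amino member, 2.50 Å. How far has it come? Here the share of its change in bond order that O8-C9 has made at the transition state of the amino member, 88%, and that at the transition state of the hydroxy member, 86%, are about the same. As for the position on the path, the transition state is late in both members.

Then I ask where the step ends. According to the calculation, the reaction energy in electronic energy between the minima at the two ends of the path at ωB97M-V/def2-TZVP//B3LYP-D3(BJ)/def2-SVP in the gas phase for the amino member, 55.7 kcal/mol, is lower than that for the hydroxy member, 57.4 kcal/mol.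

I close with the geometry's own level, one member at a time. For the hydroxy compound the calculation gives a 53.1 kcal/mol barrier in electronic energy above the minimum at the reactant end of the path at B3LYP-D3(BJ)/def2-SVP in the gas phase for the hydroxy member. For the amino compound it gives a 51.2 kcal/mol barrier in electronic energy above the minimum at the reactant end of the path at B3LYP-D3(BJ)/def2-SVP in the gas phase for the amino member.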